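Start with the groups that sit next to the metal, and look at the whole step: `[Pd+:2](<-[OH:7][B-:3]([OH:8])([c:4]1ccc(cc1)F)O)([c:1]1c(cc(cn1)-c1cc(C(NC)=O)[nH]c1)NS(c1ccccc1)(=[O:6])=O)<-[P:5](C(C)(C)C)(C)C(C)(C)C>>[Pd:2](<-[P:5](C(C)(C)C)(C)C(C)(C)C)([c:1]1c(NS(=O)(c2ccccc2)=[O:6])cc(cn1)-c1c[nH]c(c1)C(=O)NC)(<-[OH:7][B:3]([OH:8])O)[c:4]1ccc(cc1)F`. On Pd2 you find a pyridine ring held through C1, the phosphorus P5, and the hydroxyl oxygen O7 of a boronate. P5 belongs to di-tert-butylmethylphosphine. The ring carbon beside C1 carries a sulfonamide nitrogen, whose sulfonyl group holds O6, and the far side of the pyridine carries a pyrrole ring with a methyl amide. OrbMol v2, a neural network potential, gave the geometries and energies. On B3 you see O7, other hydroxyl groups, one of them carrying H8, and a fluorophenyl ring attached through C4. That fluorophenyl ring is the group that moves. The bond Pd2-C4 is completed, and C4-B3 is lost. What happens here is the transmetalation of an aryl boronate to palladium. Where does the ring begin? At the start C4 is bound to B3 and already reaches the fourth site on Pd2. How are the groups arranged on the metal at the top of the path? Around Pd2, C4 faces P5 and O7 faces C1 at the transition state. How far does C4 travel towards the metal? In the first minimum Pd2-C4 is 2.34 Å, at the transition state 2.17 Å, in the second minimum 2.04 Å, and at the transition state the angle C4-Pd2-O7 comes to 78°; it is 69° in the first minimum and 84° in the second minimum. When does boron let go? C4-B3 goes from 1.66 Å in the first minimum to 2.01 Å at the transition state. What becomes of the other side of the bridge? In the first minimum Pd2-O7 is 2.17 Å, at the transition state 2.21 Å, and B3-O7 reads 1.46 Å at the transition state, against 1.54 Å in the first minimum and 1.40 Å in the second minimum. Does the hydroxyl hydrogen find the sulfonyl group? The contact H8···O6 is 3.7 Å in the first minimum, 3.1 Å at the transition state and 2.0 Å in the second minimum. The potential's training target was ωB97M-V/def2-TZVPD, which it reproduces approximately. And the shape at boron? The sum of the three oxygen-boron-oxygen angles at B3 reads 343° at the transition state, against 329° in the first minimum and 360° in the second minimum. The measure is electronic energy in the gas phase, the zero the first minimum, save where noted. The forward path crosses a barrier of 9.5 kcal/mol in electronic energy. Only one starting conformer was followed. The same climb carries a barrier of 8.9 kcal/mol in free energy at 298 K, low modes after Grimme, and the end faces a barrier of 13.0 kcal/mol in electronic energy for the way back. The end lies 3.5 kcal/mol below the start in electronic energy, and the free energy of the step at 298 K comes to -4.7 kcal/mol. This is one step of the cycle, from a complex taken as formed.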